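Which barrier does each of the four paths show when `CO/[CH:4]=[CH:1]/[CH:8]=[O:7]` and `Clc1ccc([CH:3]=[CH2:6])cc1` join into a ring of six atoms?

The answer starts from the structures. In the aldehyde, C4 carries the methoxy group and is double-bonded to C1; C1 is joined to C8, and C8 is double-bonded to O7. The open ends of that chain are C4 and O7. In the styrene, C3 carries the chlorophenyl ring and is double-bonded to the methylene end C6. Two new bonds must form, one at each end of the chain, and the styrene can attach in two ways. One pairing is drawn as `CO/[CH:4]=[CH:1]/[CH:8]=[O:7].Clc1ccc([CH:3]=[CH2:6])cc1>>CO[C@H:4]1[CH:1]=[CH:8][O:7][CH2:6][C@@H:3]1c1ccc(Cl)cc1`: C4-C3 forms and O7-C6 forms. The other is drawn as `CO/[CH:4]=[CH:1]/[CH:8]=[O:7].Clc1ccc([CH:3]=[CH2:6])cc1>>CO[C@@H:4]1[CH:1]=[CH:8][O:7][C@@H:3](c2ccc(Cl)cc2)[CH2:6]1`: C4-C6 forms and O7-C3 forms. In either pairing, C1-C8 rises to a double bond, while C4-C1, C8-O7 and C3-C6 each drop to a single bond.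

Each pairing then goes by two names. The beta-carbon pairing gives the exo substituted carbon at beta-carbon path, with product `CO[C@H:4]1[CH:1]=[CH:8][O:7][CH2:6][C@@H:3]1c1ccc(Cl)cc1`, and the endo substituted carbon at beta-carbon path, with product `CO[C@@H:4]1[CH:1]=[CH:8][O:7][CH2:6][C@@H:3]1c1ccc(Cl)cc1`. The oxygen pairing gives the exo substituted carbon at oxygen path, with product `CO[C@@H:4]1[CH:1]=[CH:8][O:7][C@@H:3](c2ccc(Cl)cc2)[CH2:6]1`, and the endo substituted carbon at oxygen path, with product `CO[C@H:4]1[CH:1]=[CH:8][O:7][C@@H:3](c2ccc(Cl)cc2)[CH2:6]1`. Within a pairing, the drawn products differ in the configuration at C4.

How far has each new bond come at each transition state, how high is each barrier, and where does the charge lie? Charges are IAO charges and bond orders are Wiberg bond orders in the IAO basis, at B3LYP-D3(BJ)/def2-SVP.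

Take the beta-carbon pairing in its exo form. C4-C3 stands at 41% of its change in bond order at the transition state of the exo substituted carbon at beta-carbon path, and O7-C6 stands at 53% of its change in bond order. Now the energies: the level is ωB97M-V/def2-TZVP//B3LYP-D3(BJ)/def2-SVP in the gas phase, the energies are given in electronic energy and a barrier is counted from the separated molecules, unless something else is named. This structure has a barrier of 28.1 kcal/mol in electronic energy above the separated molecules at ωB97M-V/def2-TZVP//B3LYP-D3(BJ)/def2-SVP in the gas phase on the exo substituted carbon at beta-carbon path.

The exo form of the oxygen pairing comes next. C4-C6 stands at 57% of its change in bond order at the transition state of the exo substituted carbon at oxygen path, and O7-C3 stands at 28% of its change in bond order. Its transition state has a barrier of 26.2 kcal/mol in electronic energy above the separated molecules at ωB97M-V/def2-TZVP//B3LYP-D3(BJ)/def2-SVP in the gas phase on the exo substituted carbon at oxygen path.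

Then the endo form of that pairing. C4-C6 stands at 59% of its change in bond order at the transition state of the endo substituted carbon at oxygen path, and O7-C3 stands at 25% of its change in bond order. Here the calculation gives a barrier of 25.1 kcal/mol in electronic energy above the separated molecules at ωB97M-V/def2-TZVP//B3LYP-D3(BJ)/def2-SVP in the gas phase on the endo substituted carbon at oxygen path.

The endo form of the beta-carbon pairing remains. C4-C3 stands at 42% of its change in bond order at the transition state of the endo substituted carbon at beta-carbon path, and O7-C6 stands at 54% of its change in bond order. This structure comes to a barrier of 25.2 kcal/mol in electronic energy above the separated molecules at ωB97M-V/def2-TZVP//B3LYP-D3(BJ)/def2-SVP in the gas phase on the endo substituted carbon at beta-carbon path.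

Now set the two endo paths side by side. The barrier in electronic energy above the separated molecules at ωB97M-V/def2-TZVP//B3LYP-D3(BJ)/def2-SVP in the gas phase of the endo substituted carbon at beta-carbon path and that of the endo substituted carbon at oxygen path lie 0.1 kcal/mol apart, which counts as about the same. The endo substituted carbon at oxygen path and the endo substituted carbon at beta-carbon path lie too close to name a winner. The four paths show a range of 3.0 kcal/mol between the lowest and the highest value of the barrier in electronic energy above the separated molecules at ωB97M-V/def2-TZVP//B3LYP-D3(BJ)/def2-SVP in the gas phase in the series. The highest barrier in electronic energy above the separated molecules at ωB97M-V/def2-TZVP//B3LYP-D3(BJ)/def2-SVP in the gas phase in the series is 28.1 kcal/mol, on the exo substituted carbon at beta-carbon path. Within the oxygen pairing, the barrier in electronic energy above the separated molecules at ωB97M-V/def2-TZVP//B3LYP-D3(BJ)/def2-SVP in the gas phase on the exo substituted carbon at oxygen path, 26.2 kcal/mol, is higher than that on the endo substituted carbon at oxygen path, 25.1 kcal/mol.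

What differs at the transition states? Start with the two new bonds of the oxygen pairing. At the transition state of the endo substituted carbon at oxygen path, C4-C6 is further along than O7-C3, and at the transition state of the exo substituted carbon at oxygen path, O7-C3 is less advanced than C4-C6. Where along the path do the four structures stand? The transition state is central in all four paths.

Then the charges, beginning with O7, which gains a new bond on every path. In rising order of the charge on O7 at the transition state: the endo substituted carbon at oxygen path, -0.47 e, and the exo substituted carbon at oxygen path, -0.46 e, about the same; the exo substituted carbon at beta-carbon path, -0.41 e, and the endo substituted carbon at beta-carbon path, -0.40 e, about the same. Now the two styrene carbons. The exo form of the beta-carbon pairing carries -0.20 e on C3 at the transition state of the exo substituted carbon at beta-carbon path and -0.11 e on C6. Its endo form carries -0.20 e on C3 at the transition state of the endo substituted carbon at beta-carbon path and -0.11 e on C6. The exo form of the oxygen pairing carries -0.30 e on C6 at the transition state of the exo substituted carbon at oxygen path and -0.02 e on C3. Its endo form carries -0.28 e on C6 at the transition state of the endo substituted carbon at oxygen path and -0.02 e on C3.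

Finally, the four products. In rising order of the reaction energy in electronic energy between the separate, relaxed molecules of the two sides at ωB97M-V/def2-TZVP//B3LYP-D3(BJ)/def2-SVP in the gas phase: the exo substituted carbon at oxygen path, -24.4 kcal/mol; the endo substituted carbon at oxygen path, -22.1 kcal/mol, and the exo substituted carbon at beta-carbon path, -21.9 kcal/mol, and the endo substituted carbon at beta-carbon path, -21.8 kcal/mol, about the same.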